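What happens to the loss of carbon dioxide from this bridged lactone when the acetamido group on its ring is replaced by an isopropyl group?

Start with the drawings. The acetamido member is `CC(=O)N[C@@]1(C)C[C@@H:1]2[CH:8]=[CH:6][C@H:9]1[C:4](=O)[O:2]2`, and the isopropyl member is `CC(C)[C@]1(C)C[C@H:1]2[CH:8]=[CH:6][C@@H:9]1[C:4](=O)[O:2]2`. In both, C9 carries the lactone carbonyl carbon C4, and C1 carries the ring oxygen O2. The quaternary carbon that holds the varied group and a methyl group is bonded directly to C9. The change therefore sits next to a reacting atom and on none of them. The step as drawn is `CC(=O)N[C@@]1(C)C[C@@H:1]2[CH:8]=[CH:6][C@H:9]1[C:4](=O)[O:2]2>>O=[C:4]=[O:2].CC(=O)N[C@@]1(C)C[CH:1]=[CH:8][CH:6]=[CH:9]1`. C9-C4 and C1-O2 break, carbon dioxide leaves, and a cyclohexadiene remains. C6-C8 drops to a single bond, while C9-C6, C8-C1 and C4-O2 rise to double bonds.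

The forecaster reasoned that neither group would act on the breaking bonds through conjugation. The forecaster thought that the inductive pull of the acetamido group might steady the electron density building at C9 and lower that barrier a little. A contact between the amide and the lactone carbonyl oxygen in the reactant should raise that same barrier. Those two effects were expected to roughly cancel and leave the barriers close. Alkyl donation should help an electron-poor transition state, and the forecaster concluded that the isopropyl member would have the very slightly lower barrier.

What follows is electronic energy at ωB97M-V/def2-TZVP on geometries from B3LYP-D3(BJ)/def2-SVP in the gas phase wherever nothing else is named, with each barrier counted from the minimum at the reactant end of the path. On the order of the two barriers, the blind forecast that the isopropyl member would have the lower barrier does not hold: the barrier in electronic energy above the minimum at the reactant end of the path at ωB97M-V/def2-TZVP//B3LYP-D3(BJ)/def2-SVP in the gas phase for the acetamido member, 36.6 kcal/mol, is lower than that for the isopropyl member, 37.9 kcal/mol. The blind forecast of 0.7 kcal/mol for the gap by which the isopropyl member would lie below the other, both barriers taken in electronic energy above the minimum at the reactant end of the path at ωB97M-V/def2-TZVP//B3LYP-D3(BJ)/def2-SVP in the gas phase, came out 2.0 kcal/mol too large. The barrier in electronic energy above the minimum at the reactant end of the path at ωB97M-V/def2-TZVP//B3LYP-D3(BJ)/def2-SVP in the gas phase of the acetamido member lies 1.3 kcal/mol below that of the isopropyl member.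

Now the transition states. Bond orders are Wiberg bond orders in the IAO basis and charges are IAO charges, at B3LYP-D3(BJ)/def2-SVP. The varied group stands on the carbon joined to C9. The bond to ask about next is C9-C4, and then C1-O2. How far has each of them come in each member? At the transition state of the acetamido member, C9-C4 is less advanced than C1-O2, and at the transition state of the isopropyl member, C1-O2 is further along than C9-C4. The two members are about the same in the share of its change in bond order that C9-C4 has made, the share of its change in bond order that C1-O2 has made, the charge on C9, the charge on C1, the charge on O2 and the charge on C4, all at the transition state. Along the path, the transition state is central in both members.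

Across the whole step, the reaction energy in electronic energy between the minima at the two ends of the path at ωB97M-V/def2-TZVP//B3LYP-D3(BJ)/def2-SVP in the gas phase for the isopropyl member, -3.4 kcal/mol, and that for the acetamido member, -3.6 kcal/mol, are about the same. The calculation also has a barrier for the acetamido member of 29.5 kcal/mol in electronic energy above the minimum at the reactant end of the path at B3LYP-D3(BJ)/def2-SVP in the gas phase. Beside it stands a barrier for the isopropyl member of 31.2 kcal/mol in electronic energy above the minimum at the reactant end of the path at B3LYP-D3(BJ)/def2-SVP in the gas phase.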